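The question is how high the barrier of the step `O=c1o[cH:9][cH:2][cH:1][cH:4]1.CNC(=O)[CH:8]=[CH2:5]>>CNC(=O)[C@H:8]1[C@@H:4]2C(=O)O[C@@H:9]([CH:2]=[CH:1]2)[CH2:5]1` stands and what its transition state looks like. The forecaster could see the structures, the bonds that change, the level and the medium, but it could see no number from the calculation.

As drawn, from left to right, this step is a Diels-Alder reaction of a 2-pyrone with an alkene. Partner A is `O=c1[cH:4][cH:1][cH:2][cH:9]o1`, which bears C1, C2, C4 and C9, and partner B is `[CH2:5]=[CH:8]C(=O)NC`, which bears C5 and C8. C9 is bonded to the ring oxygen of partner A, and C4 is bonded to the carbonyl carbon of that ring. C8 carries the amide group of partner B, and C5 is its terminal methylene end. Two bonds must form, C4-C8 and C9-C5. In the drawn product C1-C2 has become a double bond, and C4-C1, C2-C9 and C8-C5 drop to single bonds.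

The forecaster mistakenly reasoned that partner A should be electron-poor at C4 and comparatively electron-rich at C9, when in fact C4 is the more electron-rich end of this diene and C9 the electron-poor one. It reasoned that C5 should be the electrophilic end of partner B, so on its mistaken view of partner A the best match would be C9 with C5. The forecaster expected C9-C5 to be the shorter forming bond at the transition state, and it expected C4-C8 between two substituted carbons to be distinctly longer. It argued that the ring oxygen would slow partner A as a diene and that the amide would be only a modest activator. The forecaster concluded that the electronic barrier would be moderate, but it reasoned that the freedom lost in joining two molecules would add an entropic penalty to the free energy. Both forming bonds should remain long at the saddle point, and partner A should have lost little of its delocalization, so the forecaster concluded that the transition state would be early.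

Now to the calculation. What follows is free energy (harmonic, 1 atm) at ωB97M-V/def2-TZVP on geometries from B3LYP-D3(BJ)/def2-SVP in the gas phase, with each barrier counted from the separated molecules, wherever nothing else is named. For the height of the step, the calculation gives a barrier of 30.7 kcal/mol at ωB97M-V/def2-TZVP//B3LYP-D3(BJ)/def2-SVP in the gas phase, in free energy (harmonic, 1 atm), above the separated molecules. The blind forecast of 31.0 kcal/mol for the barrier in free energy (harmonic, 1 atm) above the separated molecules at ωB97M-V/def2-TZVP//B3LYP-D3(BJ)/def2-SVP in the gas phase came out 0.3 kcal/mol too high, which counts as a hit. The step as drawn comes with a -12.4 kcal/mol reaction energy at ωB97M-V/def2-TZVP//B3LYP-D3(BJ)/def2-SVP in the gas phase, in free energy (harmonic, 1 atm), between the separate, relaxed molecules of the two sides.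

The geometry comes next, and the path runs in one stage. The optimised saddle point has a C4-C8 distance of 2.35 Å at the transition state, against a C4-C8 distance of 1.58 Å at the product end of the path. The blind forecast of 2.52 Å for C4-C8 at the transition state came out 0.17 Å too long. The second forming bond shows a C9-C5 distance of 2.04 Å, against a C9-C5 distance of 1.54 Å at the product end of the path. The blind forecast of 2.12 Å for C9-C5 at the transition state came out 0.08 Å too long, which counts as a hit.

The electronic structure of the saddle point is the remaining matter. The bond orders are of Wiberg's kind, in the IAO basis and the charges are IAO charges, at B3LYP-D3(BJ)/def2-SVP. The two forming bonds carry a bond order of 0.31 for C4-C8 at the transition state and a bond order of 0.47 for C9-C5. Inside the ring of partner A the computed structure has a bond order of 1.48 for C1-C2, a bond order of 1.38 for C4-C1 and a bond order of 1.31 for C2-C9. The alkene unit of partner B stands at a bond order of 1.43 for C8-C5. Across the two molecules the calculation places a net charge of 0.01 e on partner A at the transition state and a net charge of -0.01 e on partner B at the transition state.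

How far along the path does this structure stand? Bond by bond, C4-C8 has made 33% of its change in bond order at the transition state, and C9-C5 has made 48% of its change in bond order. The two forming bonds have made 40% of their change in bond order on average. The blind forecast that the transition state would be early does not hold: the saddle point is central.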